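Here is what the forecaster looked at: `[H]/N=C(\C)[C:8]#[CH:9].[CH2:4]=[CH2:1]>>[H]/N=C(\C)[CH:8]=[CH2:9].[CH:4]#[CH:1]`. The forecaster thought of a single move, with two hydrogens crossing between the molecules. I read the drawing for myself. H1 leaves C1 for C8. H4 leaves C4 for C9. The reacting atoms C1, C4, H4, C9, C8 and H1 make a ring of six at the transition state. Partner A is `[CH2:4]=[CH2:1]`, which bears C1, H4, C4 and H1, and partner B is `[H]/N=C(\C)[C:8]#[CH:9]`, which bears C8 and C9.

The forecaster judged that the two ends of the step should nearly balance in energy. It reasoned that so small a driving force would make the climb hard. It thought partner A a poor giver of hydrogen. The forecaster argued that both hydrogens would have to move in concert. It pictured the carbons of partner A turning from trigonal toward linear during that move. It guessed one definite figure for the barrier. It concluded that a balanced step should have a central transition state. It guessed one length for the breaking H1-C1 and a longer one for the forming H1-C8. The forecaster reasoned that C8 would still be close to linear. It expected the incoming hydrogen to approach from a greater distance.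

I turn to the calculation now, one question at a time. What follows is electronic energy at B3LYP-D3(BJ)/def2-SVP in the gas phase wherever nothing else is named, with each barrier counted from the complex of the two partners. How high is the climb? I begin with a barrier in electronic energy above the complex of the two partners at ωB97M-V/def2-TZVP//B3LYP-D3(BJ)/def2-SVP in the gas phase that comes to 56.4 kcal/mol. Beside it I set a barrier in electronic energy above the complex of the two partners at M06-2X/def2-TZVP//B3LYP-D3(BJ)/def2-SVP in the gas phase that comes to 55.6 kcal/mol. My third figure for the climb is a barrier in electronic energy above the complex of the two partners at B3LYP-D3(BJ)/def2-SVP in the gas phase that comes to 49.9 kcal/mol. The blind forecast of 52.0 kcal/mol for the barrier in electronic energy above the complex of the two partners at B3LYP-D3(BJ)/def2-SVP in the gas phase was 2.1 kcal/mol too high.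

Now the ends of the path. I write down a reaction energy of -4.6 kcal/mol in electronic energy between the minima at the two ends of the path at B3LYP-D3(BJ)/def2-SVP in the gas phase. How does the path get there? The path runs in one stage. The saddle point carries a single imaginary frequency of 1578i cm-1.

I note that bond orders are Wiberg bond orders in the IAO basis and charges are IAO charges. How far have the bonds come? The four forming and breaking bonds have made 49% of their change in bond order on average at the transition state. The blind forecast that the transition state would be central holds: this is a central transition state. I check the four one by one. At the transition state, H1-C8, C9-H4, H1-C1 and C4-H4 are about equally far along. For the two bonds that form, the bond order of H1-C8 at the transition state, 0.45, and that of C9-H4, 0.47, are about the same. For the two that break, the bond order of H1-C1 at the transition state, 0.47, and that of C4-H4, 0.47, are about the same. The two carbon pairs carry a C1-C4 bond order of 2.34 at the transition state and a C8-C9 bond order of 2.22.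

What does the transition state cost each partner? The electronic distortion energy of partner B at B3LYP-D3(BJ)/def2-SVP in the gas phase, 22.2 kcal/mol, is smaller than that of partner A, 53.2 kcal/mol. The two distorted partners answer with an electronic interaction energy of -29.5 kcal/mol between the two distorted partners at the transition state at B3LYP-D3(BJ)/def2-SVP in the gas phase. On the orbital side, the gap from the HOMO of partner A to the LUMO of partner B at B3LYP-D3(BJ)/def2-SVP, 6.4 eV, is smaller than the gap from the HOMO of partner B to the LUMO of partner A at B3LYP-D3(BJ)/def2-SVP, 7.6 eV.

Now the lengths, the remaining thing I owe. Around H4 I note a C4-H4 distance of 1.09 Å at the reactant end of the path and a C4-H4 distance of 1.36 Å at the transition state. I add a C9-H4 distance of 1.37 Å and a C9-H4 distance of 1.09 Å at the product end of the path. Now H1. On its way off C1, I find an H1-C1 distance of 1.10 Å at the reactant end of the path and an H1-C1 distance of 1.35 Å at the transition state. The forecast of 1.38 Å for H1-C1 was 0.03 Å too long, which counts as a hit. On the C8 side I write an H1-C8 distance of 1.09 Å at the product end of the path and an H1-C8 distance of 1.35 Å at the transition state. The forecast of 1.42 Å for H1-C8 was 0.07 Å too long, which counts as a hit.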